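Exam question: for the step `CC[C:7](=[CH2:2])[CH2:4][O:6][C:5](SC)=[S:1]>>CC[C:7]([CH2:2][S:1][C:5](SC)=[O:6])=[CH2:4]`, how far and in which direction does the barrier differ between two kinds of calculation on one set of geometries, and what does that give for a next step of its class?

C7 bears an ethyl group and stands between two methylene carbons: C2, which it holds by a double bond, and C4, which it holds by a single bond. C4 carries O6, and O6 links it to C5, a thiocarbonyl carbon that bears S1 as its doubly bonded sulfur and a methylsulfanyl group as its third substituent.

As drawn, from left to right, this step is a concerted [3,3] rearrangement of an O-allylic thiono compound to the S-allylic thiolo compound.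

The S1-C2 bond forms and the O6-C4 bond breaks. C5-O6 rises to a double bond and S1-C5 drops to a single bond; in the same step C4-C7 rises to a double bond and C7-C2 drops to a single bond. In the product, `[CH2:4]=[C:7](CC)[CH2:2][S:1][C:5](=[O:6])SC`, C5 is a carbonyl carbon bearing two sulfur atoms, and C7 carries the methylene C4 as its alkene end. At the saddle point S1, C2, C7, C4, O6 and C5 form a ring of six atoms, boat in shape.

Electronic energies in the gas phase, barriers from the reactant at its lowest located minimum; both levels on geometries from B3LYP-D3(BJ)/def2-SVP. From B3LYP/def2-SVP to B3LYP-D3(BJ)/def2-SVP this step's barrier goes from 28.3 kcal/mol to 26.5 kcal/mol: by -1.8 kcal/mol. For that change the class's median is -2.2 kcal/mol over 201 steps computed alike; eight of ten lie between -3.5 kcal/mol and -1.0 kcal/mol; this step lies inside that span. For a next step of this class computed alike, add the class's median to its barrier at B3LYP/def2-SVP and allow 1.3 kcal/mol either way for the barrier at B3LYP-D3(BJ)/def2-SVP: eight of ten or more of the counted steps lay inside. With nothing added this step's barriers at B3LYP/def2-SVP and at B3LYP-D3(BJ)/def2-SVP lie 1.8 kcal/mol apart; the class's median added gives a sum of 26.1 kcal/mol, 0.4 kcal/mol away: within the allowance. This step belongs to the 201 steps counted.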